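The diene `[CH2:4]=[CH:6][C:3](=[CH2:1])CC` carries an ethyl group on C3, the inner carbon that lies between the methylene end C1 and the inner carbon C6. The alkene partner `[CH2:7]=[CH:5]C(N)=O` bears its amide group on C5, while C7 is an unsubstituted methylene end. Two bonds form, C4-C7 and C1-C5, and the reacting atoms make a ring of six at an exo transition state, with the amide carbonyl group s-cis to the C5-C7 double bond. The product is `CCC1=CCC[C@H](C(N)=O)C1`.

What would one expect for the height of the climb? The forecaster reasoned that the amide group lowers the empty orbital of the alkene partner. It reasoned that the ethyl group lifts the filled orbital of the diene somewhat, so the pair should react with an accessible barrier. The exo arrangement was expected to cost a little against the alternative.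

What would one expect for the energy of reaction? The forecaster argued that two pi bonds are traded for two sigma bonds, and it thought that the remaining pi bond and the amide conjugation stay intact. The ring closure should therefore release a great deal of energy.

A convention comes ahead of any value: unless something else is named, an energy here is an electronic energy at ωB97M-V/def2-TZVP on geometries from B3LYP-D3(BJ)/def2-SVP in the gas phase, and a barrier is counted from the separated molecules.

How high is the saddle point on that footing? The calculation finds a barrier of 17.8 kcal/mol in electronic energy above the separated molecules at ωB97M-V/def2-TZVP//B3LYP-D3(BJ)/def2-SVP in the gas phase. On the climb: the blind forecast of 19.0 kcal/mol for the barrier in electronic energy above the separated molecules at ωB97M-V/def2-TZVP//B3LYP-D3(BJ)/def2-SVP in the gas phase lies 1.2 kcal/mol over the calculated value and counts as a hit.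

Where does the product lie? The optimised structures yield a reaction energy in electronic energy between the separate, relaxed molecules of the two sides at ωB97M-V/def2-TZVP//B3LYP-D3(BJ)/def2-SVP in the gas phase that comes to -47.6 kcal/mol. The blind forecast of -41.0 kcal/mol for the reaction energy in electronic energy between the separate, relaxed molecules of the two sides at ωB97M-V/def2-TZVP//B3LYP-D3(BJ)/def2-SVP in the gas phase lies 6.6 kcal/mol over the calculated value.

From where else can the count start? The two partners form a complex on the way in, and from it the same saddle point shows a barrier of 19.5 kcal/mol in electronic energy above the complex of the two partners at ωB97M-V/def2-TZVP//B3LYP-D3(BJ)/def2-SVP in the gas phase. At the level of the geometries, counted from the complex of the two partners the barrier in electronic energy at B3LYP-D3(BJ)/def2-SVP in the gas phase is 3.2 kcal/mol higher than counted from the separated molecules. Keep basis-set superposition in mind: with a double-zeta basis, partners that sit close use each other's basis functions, so the complex and the saddle point both come out a few kcal/mol too low relative to the separated molecules.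

What do other levels make of the same geometries? Side by side, with the saddle point and the minima on both sides kept as optimised at B3LYP-D3(BJ)/def2-SVP, the barrier in electronic energy above the separated molecules in the gas phase comes to 11.1 kcal/mol at B3LYP-D3(BJ)/def2-SVP, 15.2 kcal/mol at ωB97X-D/def2-SVP, 18.3 kcal/mol at ωB97X-D/def2-TZVP and 17.8 kcal/mol at ωB97M-V/def2-TZVP. As a shift, set against B3LYP-D3(BJ)/def2-SVP, ωB97X-D/def2-SVP//B3LYP-D3(BJ)/def2-SVP raises the barrier, counted from the separated molecules, by 4.1 kcal/mol, both in electronic energy in the gas phase. With the other basis, set against B3LYP-D3(BJ)/def2-SVP, ωB97X-D/def2-TZVP//B3LYP-D3(BJ)/def2-SVP raises the barrier, counted from the separated molecules, by 7.2 kcal/mol, both in electronic energy in the gas phase.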